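`F[C:2]([CH:3]=[CH2:4])=[CH2:9].COC(=O)[C:6](Br)=[CH2:5]`

Two groups sit on C6 of the alkene `COC(=O)[C:6](Br)=[CH2:5]`: a bromine atom and a methyl ester group, the latter attached through its carbonyl carbon. The other alkene carbon, C5, is a methylene end with two hydrogens. The diene `F[C:2]([CH:3]=[CH2:4])=[CH2:9]` has a single substituent, a fluorine atom on the inner carbon C2. C2 is double-bonded to the methylene end C9 and single-bonded to C3. C3 bears one hydrogen and is double-bonded to the second methylene end, C4. The fluorine thus stands directly on a reacting atom of the diene, and the bromine atom and the ester group both stand directly on a reacting atom of the alkene.

The two molecules join at the ends of their reacting units. C4-C6 forms between a methylene end of the diene and the substituted carbon of the alkene. C9-C5 forms between the other methylene end of the diene and the methylene end of the alkene. C3-C2 rises to a double bond. C4-C3 drops to a single bond, as do C2-C9 and C6-C5. No bond breaks outright. At the transition state the reacting atoms form a ring of six atoms, and its shape is exo, with the ester carbonyl group s-cis to the reacting C6-C5 double bond.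

The product `COC(=O)[C@@:6]1(Br)[CH2:4][CH:3]=[C:2](F)[CH2:9][CH2:5]1` is a cyclohexene, a ring of six carbons that runs from C6 through C4, C3, C2, C9 and C5 back to C6. Its one carbon-carbon double bond lies between C3 and C2, and the fluorine stays on C2. The bromine atom and the ester group both end up on C6, a ring carbon with no hydrogen, drawn in one configuration. C4 is a ring methylene between C6 and the double bond. C9 and C5 are adjacent ring methylenes linking C2 to C6.

For this reaction's class there is a card, counted over 38 reactions that we computed ourselves; as drawn, each is a Diels-Alder reaction, and each has a path that joins its two ends; all of them are computed here along the path that puts the dienophile's carbonyl, cyano or nitro group exo (away from the diene's inner carbons) and places the carbon that bears it 1,4 to the diene's substituted carbon on the new ring, and pair a 2-substituted open-chain diene with a 1,1-disubstituted alkene. The level is ωB97M-V/def2-TZVP//B3LYP-D3(BJ)/def2-SVP in the gas phase, the energies are electronic, and a barrier counts from the separated molecules. Eight of ten barriers of the card lie between 14.9 kcal/mol and 18.5 kcal/mol; the median is 16.8 kcal/mol. The card's test on itself: each member is left out in turn and given the median of the others; the mean absolute error is 1.4 kcal/mol, and 82% of the estimates lie within two kcal/mol. This reaction's own estimate, made without it, is 16.6 kcal/mol. Computed for this reaction itself, the barrier is 18.1 kcal/mol. Against the card's middle eight tenths this barrier lies inside the span. The estimate came out 1.5 kcal/mol too low, a miss about as large as the card's mean error of 1.4 kcal/mol. At the saddle point, for C4-C6 eight of ten of the card's reactions have 2.51 Å to 2.79 Å, the card estimates 2.62 Å, and the calculation gives 2.57 Å; for C9-C5 eight of ten of the card's reactions have 1.99 Å to 2.09 Å, the card estimates 2.03 Å, and the calculation gives 2.04 Å. Judged by how far the bond changes have come, the transition state is early.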